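`CS/[CH:2]=[CH:6]/[CH:1]=[CH2:9].O=C[CH:8]=[CH2:3]`

Two bonds have to be made: C9-C8 forms and C2-C3 forms. They join the two ends of the diene `CS/[CH:2]=[CH:6]/[CH:1]=[CH2:9]`, C9 and C2, to the two alkene carbons of `O=C[CH:8]=[CH2:3]`, C8 and C3. No bond of either partner is broken outright.

What becomes of the double bonds as drawn? C9-C1 drops to a single bond, C6-C2 drops to a single bond, and C8-C3 drops to a single bond. In the middle of the diene, C1-C6 rises to a double bond. The product `CS[C@H:2]1[CH:6]=[CH:1][CH2:9][C@@H:8](C=O)[CH2:3]1` is a six-membered carbocycle that carries the methylthio group on C2 and the formyl group on C8.

What does the saddle point look like? The reacting atoms C9, C1, C6, C2, C3 and C8 form a ring of six atoms there; the arrangement is endo and the diene is s-cis.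

Where do the structures come from? The saddle point and the minima on both sides of it were optimised at B3LYP-D3(BJ)/def2-SVP in the gas phase, and every other level named below is a single point on those structures. For the energies a convention is needed: the level is B3LYP-D3(BJ)/def2-SVP in the gas phase and the energies are given in electronic energy, unless something else is named; a barrier is counted from the separated molecules.

How high is the barrier at the level of the optimisation itself? The calculation gives a barrier of 10.2 kcal/mol in electronic energy above the separated molecules at B3LYP-D3(BJ)/def2-SVP in the gas phase.

What comes out with the other basis set under this same functional? The single points yield a barrier of 10.0 kcal/mol in electronic energy above the separated molecules at B3LYP-D3(BJ)/6-31G(d)//B3LYP-D3(BJ)/def2-SVP in the gas phase.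

And what with the remaining level? Here the result is a barrier of 16.4 kcal/mol in electronic energy above the separated molecules at ωB97X-D/6-311+G(d,p)//B3LYP-D3(BJ)/def2-SVP in the gas phase.

How much energy is set free across the step? At the geometry's own level the computed value is a reaction energy of -44.3 kcal/mol in electronic energy between the separate, relaxed molecules of the two sides at B3LYP-D3(BJ)/def2-SVP in the gas phase. The second level has a reaction energy of -43.5 kcal/mol in electronic energy between the separate, relaxed molecules of the two sides at B3LYP-D3(BJ)/6-31G(d)//B3LYP-D3(BJ)/def2-SVP in the gas phase. The third has a reaction energy of -44.6 kcal/mol in electronic energy between the separate, relaxed molecules of the two sides at ωB97X-D/6-311+G(d,p)//B3LYP-D3(BJ)/def2-SVP in the gas phase.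

How do the barriers stand against that of the geometry's own level? For the second level, set against B3LYP-D3(BJ)/def2-SVP, B3LYP-D3(BJ)/6-31G(d)//B3LYP-D3(BJ)/def2-SVP moves the barrier, counted from the separated molecules, by 0.2 kcal/mol, which counts as about the same, both in electronic energy in the gas phase.

For the third level, set against B3LYP-D3(BJ)/def2-SVP, ωB97X-D/6-311+G(d,p)//B3LYP-D3(BJ)/def2-SVP raises the barrier, counted from the separated molecules, by 6.2 kcal/mol, both in electronic energy in the gas phase.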